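Student: In `[CH:3]#[N+:5][NH-:2].O=[N+]([O-])/[CH:4]=[CH:6]/C1CC1>>O=[N+]([O-])[C@H:4]1[NH:2][N:5]=[CH:3][C@@H:6]1C1CC1`, which bonds have to be made, which have to be broken, and what are the molecules on each side?

Tutor: The bonds to make are C3-C6 and N2-C4. The step drawn here, read from left to right, is a 1,3-dipolar cycloaddition of a nitrile imine to an alkene. On the left stands `[CH:3]#[N+:5][NH-:2]`, a chain of three heavy atoms: C3 carries one hydrogen and is triple-bonded to N5, N5 bears a positive formal charge, and N2, bonded to N5, carries one hydrogen and a negative formal charge. Beside it stands `O=[N+]([O-])/[CH:4]=[CH:6]/C1CC1`, whose double bond C6-C4 has a nitro group on C4 and a cyclopropyl ring on C6, the two groups trans as drawn. On the right stands `O=[N+]([O-])[C@H:4]1[NH:2][N:5]=[CH:3][C@@H:6]1C1CC1`, one molecule with a five-membered ring of N2, N5, C3, C6 and C4. No pair of atoms comes fully apart: what is given up is multiple bonding, as C6-C4 drops to a single bond and C3-N5, triple on the left, is a double bond on the right. In the ring, C4 bears the nitro group and one hydrogen, C6 bears the cyclopropyl ring and one hydrogen, and both are stereocentres. N5 and N2 carry no formal charge there.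

A reaction energy is the difference between the separate, relaxed molecules of the two sides; one set of geometries, optimised at B3LYP-D3(BJ)/def2-SVP, serves both levels; all energies are electronic energies in the gas phase. For this step the calculation gives a reaction energy of -63.7 kcal/mol at B3LYP-D3(BJ)/def2-SVP and of -69.7 kcal/mol at ωB97M-V/def2-TZVP; that is a shift of -6.0 kcal/mol. For this class (323 counted steps), shifts run from -6.4 kcal/mol to -2.9 kcal/mol in eight cases of ten, with a median of -5.1 kcal/mol; this step is among those counted and lies inside that span. For a further step in this class, the estimate of the reaction energy at ωB97M-V/def2-TZVP is the value at B3LYP-D3(BJ)/def2-SVP less 5.1 kcal/mol, usually to within 2.2 kcal/mol, that span's farthest reach from its median; the margin is on the shift between the two levels alone, not on how accurate either level is. On this step: -63.7 kcal/mol less 5.1 kcal/mol gives -68.8 kcal/mol, against -69.7 kcal/mol at ωB97M-V/def2-TZVP; 0.9 kcal/mol apart, inside the margin.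

How often such an estimate holds was counted on some computed cases of the class; for further cases it may hold less often.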